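`N[C:7](N)=[N:1]O.C[CH:2]=[CH2:5]`

Six atoms form the ring at the saddle point: C2, C5, H5, N1, C7 and H2. I start from the drawn step, `N[C:7](N)=[N:1]O.C[CH:2]=[CH2:5]>>C[C:2]#[CH:5].N[CH:7](N)[NH:1]O`. One partner is `N[C:7](N)=[N:1]O`, and C7-N1 is its double bond. The other is `C[CH:2]=[CH2:5]`, with H2 on C2 and H5 on C5. Two bonds break: C2-H2 and C5-H5. Two bonds form: H2-C7 and H5-N1. So both hydrogens leave the carbon pair and land on the carbon and the nitrogen of the partner. C7-N1 drops to a single bond. C2-C5 is drawn double on the left and triple on the right. The products are `C#CC` and `NC(N)NO`. That settles the bookkeeping.

Now the energy. How high is this saddle point above the separated molecules? What does a change of level do to that height? And what does it do to the energy between the two sides?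

I fix the ground next. The saddle point and the minima on both sides were optimised at B3LYP-D3(BJ)/def2-SVP. Every other level is a single point on those geometries. I keep one convention from here on: unless something else is named, an energy here is an electronic energy at B3LYP-D3(BJ)/def2-SVP in the gas phase, and a barrier is counted from the separated molecules.

I take the shifts before the barriers, one level after the other. In the calculation, going from B3LYP-D3(BJ)/def2-SVP to M06-2X/def2-TZVP//B3LYP-D3(BJ)/def2-SVP, in electronic energy in the gas phase, raises the barrier, counted from the separated molecules, by 6.0 kcal/mol. The remaining level gets the same question. As computed, going from B3LYP-D3(BJ)/def2-SVP to ωB97M-V/def2-TZVP//B3LYP-D3(BJ)/def2-SVP, in electronic energy in the gas phase, raises the barrier, counted from the separated molecules, by 6.6 kcal/mol.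

Now the heights themselves, in the same order of levels. By the calculation, with the saddle point and the minima on both sides kept as optimised at B3LYP-D3(BJ)/def2-SVP, the barrier in electronic energy above the separated molecules in the gas phase comes to 74.1 kcal/mol at B3LYP-D3(BJ)/def2-SVP, 80.1 kcal/mol at M06-2X/def2-TZVP and 80.7 kcal/mol at ωB97M-V/def2-TZVP.

That leaves the two sides of the equation. I set the separate products against the separate reactants, level by level. For the level of the geometries, I write down a reaction energy in electronic energy between the separate, relaxed molecules of the two sides at B3LYP-D3(BJ)/def2-SVP in the gas phase that comes to 41.0 kcal/mol. Beside it goes a reaction energy in electronic energy between the separate, relaxed molecules of the two sides at M06-2X/def2-TZVP//B3LYP-D3(BJ)/def2-SVP in the gas phase that comes to 34.7 kcal/mol. And I end the list with a reaction energy in electronic energy between the separate, relaxed molecules of the two sides at ωB97M-V/def2-TZVP//B3LYP-D3(BJ)/def2-SVP in the gas phase that comes to 36.3 kcal/mol.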